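In `C1CCC(/[CH:9]=[CH:1]/[CH2:6][N:3]=[N+:8]=[N-:4])C1>>C1CCC([C@@H:9]([N:4]=[N+:8]=[N-:3])[CH:1]=[CH2:6])C1`, the left-hand structure carries a cyclopentyl ring on one alkene carbon and an azide group on the methylene carbon next to the other. C9 bears the cyclopentyl ring and one hydrogen. C1 bears one hydrogen and the methylene carbon C6, and the double bond between C9 and C1 is drawn trans. C6 holds two hydrogens and is joined to the azide group through N3. The azide group is a chain of three nitrogens, N3, N8 and N4, with N8 in the middle carrying the formal positive charge and N4 at the free end carrying the formal negative charge. As drawn, from left to right, this step is a [3,3]-sigmatropic shift of an allylic azide (Winstein rearrangement).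

The six labelled atoms make one chain, joined in the order C9, C1, C6, N3, N8, N4. The two ends of that chain, C9 and N4, are the atoms that become bonded: N4-C9 forms. In the same step N3-C6 breaks, and the azide group is lost from C6. Along the carbon part of the chain, C1-C9 drops to a single bond and C6-C1 rises to a double bond. Both links between the nitrogens are drawn double on each side of the arrow. The drawing marks the change in that chain by the formal charges: the negative charge stands on N4 on the left and on N3 on the right, and N8 keeps the positive charge. New in the product is a terminal alkene made of C1 and C6, with C6 as its methylene end. C9 is now a stereocentre, with the configuration as drawn, and bears the azide group through N4, the cyclopentyl ring, one hydrogen and the vinyl group.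

Both barriers are electronic energies in the gas phase, counted from the reactant at its lowest located minimum, on geometries from B3LYP-D3(BJ)/def2-SVP. Between B3LYP-D3(BJ)/def2-SVP and B3LYP-D3(BJ)/def2-TZVP this step's barrier moves by -1.6 kcal/mol: from 23.5 kcal/mol to 21.9 kcal/mol. The class's own record, 54 steps computed alike: a median move of -2.3 kcal/mol, eight of ten from -2.6 kcal/mol to -1.6 kcal/mol: this step lies at the upper edge of that span. The barrier at B3LYP-D3(BJ)/def2-SVP with the class's median added came within 0.7 kcal/mol of the barrier at B3LYP-D3(BJ)/def2-TZVP in eight of ten or more of these steps: allow for as much on a next step of the class. For this step the sum is 21.2 kcal/mol and the barrier at B3LYP-D3(BJ)/def2-TZVP 21.9 kcal/mol: 0.7 kcal/mol apart, within the allowance; without the median added the miss is 1.6 kcal/mol; this step is one of the 54 steps counted.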